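Take the step as drawn: `COC(=O)[c:3]1[cH:9][cH:5]o[cH:7]1.FC(F)[CH:6]=[O:1]>>COC(=O)[C:3]1=[CH:9][C@@H:5]2O[C@H:7]1[C@H:6](C(F)F)[O:1]2`. The ester group sits on C3, a ring neighbour of C7, and the ring oxygen links C5 to C7. On the other partner the difluoromethyl group sits on C6, the carbon of the carbonyl group. Two new bonds must form, C7-C6 and C5-O1. C6-O1 drops to a single bond, C3-C9 rises to a double bond, and C7-C3 and C9-C5 drop to single bonds.

As drawn, from left to right, this step is a hetero-Diels-Alder reaction of a diene with a heterodienophile.

The saddle point examined is endo, with the difluoromethyl group as reference, and its reacting atoms form a ring of six.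

What may one assume before any number exists? The forecaster reasoned that the ester group would make the furan a poorer diene. It reasoned that the fluorinated aldehyde would be a good acceptor, but that carbonyl groups would be reluctant dienophiles with no acid catalyst at hand. The forecaster thought that the furan would pay with its ring stabilization, and it expected a hard climb. The forecaster reasoned that two new single bonds would replace the carbonyl pi bond and the pi system of the furan. It thought that the bridged bicycle would eat into the gain, and it expected the step to run downhill all the same.

A sceptic first asks what an energy here refers to. Here the level is ωB97M-V/def2-TZVP//B3LYP-D3(BJ)/def2-SVP in the gas phase, energies are told in electronic energy and a barrier is measured from the separated molecules, save where something else is named.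

How high, on those terms, is the saddle point? The calculation finds a 19.7 kcal/mol barrier above the separated molecules, in electronic energy at ωB97M-V/def2-TZVP//B3LYP-D3(BJ)/def2-SVP in the gas phase. The blind forecast of 29.0 kcal/mol for the barrier in electronic energy above the separated molecules at ωB97M-V/def2-TZVP//B3LYP-D3(BJ)/def2-SVP in the gas phase proved 9.3 kcal/mol too high.

Is that the only figure that deserves the name of barrier? Zero-point energy comes first, with a 21.4 kcal/mol barrier above the separated molecules, in electronic energy with zero-point energy at ωB97M-V/def2-TZVP//B3LYP-D3(BJ)/def2-SVP in the gas phase. Enthalpy offers a 20.5 kcal/mol barrier above the separated molecules, in enthalpy at ωB97M-V/def2-TZVP//B3LYP-D3(BJ)/def2-SVP in the gas phase. For free energy one has to look again, and there the calculation has a 35.0 kcal/mol barrier above the separated molecules, in free energy (harmonic, 1 atm) at ωB97M-V/def2-TZVP//B3LYP-D3(BJ)/def2-SVP in the gas phase.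

How much hangs on the soft vibrations? The treatment of low modes after Grimme gives each vibration an entropy between that of a harmonic oscillator and that of a free rotor, closer to the rotor the softer the vibration, while zero-point energy and enthalpy stay harmonic. It yields a 35.6 kcal/mol barrier above the separated molecules, in free energy (low modes after Grimme, 1 atm) at ωB97M-V/def2-TZVP//B3LYP-D3(BJ)/def2-SVP in the gas phase. The standard state is the remaining choice, and it brings a 33.1 kcal/mol barrier above the separated molecules, in free energy (harmonic, 1 M) at ωB97M-V/def2-TZVP//B3LYP-D3(BJ)/def2-SVP in the gas phase. Beside that stands a 33.7 kcal/mol barrier above the separated molecules, in free energy (low modes after Grimme, 1 M) at ωB97M-V/def2-TZVP//B3LYP-D3(BJ)/def2-SVP in the gas phase.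

What happens when only the method is exchanged? Level after level on the same structures (the saddle point and the minima on both sides, from B3LYP-D3(BJ)/def2-SVP), the barrier in electronic energy above the separated molecules in the gas phase reads 16.5 kcal/mol at B3LYP-D3(BJ)/def2-SVP, 21.3 kcal/mol at B3LYP-D3(BJ)/def2-TZVP, 16.5 kcal/mol at M06-2X/6-31G(d), 22.6 kcal/mol at ωB97X-D/def2-TZVP and 19.7 kcal/mol at ωB97M-V/def2-TZVP. Taken one at a time, from B3LYP-D3(BJ)/def2-SVP to B3LYP-D3(BJ)/def2-TZVP//B3LYP-D3(BJ)/def2-SVP the barrier, counted from the separated molecules, rises by 4.8 kcal/mol; both barriers are in electronic energy in the gas phase. Next, from B3LYP-D3(BJ)/def2-SVP to M06-2X/6-31G(d)//B3LYP-D3(BJ)/def2-SVP the barrier, counted from the separated molecules, moves by 0.0 kcal/mol: the two values count as about the same; both barriers are in electronic energy in the gas phase. Then from B3LYP-D3(BJ)/def2-SVP to ωB97X-D/def2-TZVP//B3LYP-D3(BJ)/def2-SVP the barrier, counted from the separated molecules, rises by 6.1 kcal/mol; both barriers are in electronic energy in the gas phase.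

Where does the step lead?

The path ends with a reaction energy that comes to 2.1 kcal/mol between the minima at the two ends of the path, in electronic energy at ωB97M-V/def2-TZVP//B3LYP-D3(BJ)/def2-SVP in the gas phase. Another calculation has a reaction energy that comes to 7.8 kcal/mol between the minima at the two ends of the path, in electronic energy at B3LYP-D3(BJ)/def2-SVP in the gas phase. The separate molecules show a reaction energy that comes to -2.6 kcal/mol between the separate, relaxed molecules of the two sides, in electronic energy at ωB97M-V/def2-TZVP//B3LYP-D3(BJ)/def2-SVP in the gas phase. The blind forecast of -8.0 kcal/mol for the reaction energy in electronic energy between the separate, relaxed molecules of the two sides at ωB97M-V/def2-TZVP//B3LYP-D3(BJ)/def2-SVP in the gas phase proved 5.4 kcal/mol too low.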